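`O=c1o[cH:3][cH:4][cH:5][c:7]1Cl.CS[C:8]#[CH:6]>>CS[C:8]1=[CH:6][C@@H:3]2OC(=O)[C@@:7]1(Cl)[CH:5]=[CH:4]2`

`O=c1o[cH:3][cH:4][cH:5][c:7]1F.CS[C:8]#[CH:6]>>CS[C:8]1=[CH:6][C@H:3]2OC(=O)[C@:7]1(F)[CH:5]=[CH:4]2`

Each of the two reactions drawn here, read from left to right, is a Diels-Alder reaction of a 2-pyrone with an alkyne.

Same in both: the partner, an alkyne with a methylthio group on C8 and a hydrogen on C6. The other molecule is a pyrone, a six-membered ring holding one ring oxygen and one carbonyl carbon. Going round from the ring oxygen: C3, C4, C5, C7, then the carbonyl carbon. Two bonds form, C7-C8 and C3-C6, and none breaks as drawn. Inside the pyrone ring, C5-C4 rises to a double bond, while C7-C5 and C4-C3 drop to single bonds. C8-C6 drops from a triple to a double bond.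

The one thing changed is the group on C7: chlorine in the chloro member, fluorine in the fluoro member. This halogen sits directly on a reacting atom, the one that takes on the new bond C7-C8. Each product is a bicycle with C3 and C7 as bridgeheads. Three bridges join them: the lactone stretch through the ring oxygen and the carbonyl carbon, the C5-C4 double bond, and the C8-C6 double bond with the methylthio group on C8. C7 ends up with four single bonds: to the halogen, C5, C8 and the carbonyl carbon.

Which barrier is the lower is said only for gaps over 1.0 kcal/mol; both kinds of energy are asked on one set of geometries, optimised at B3LYP-D3(BJ)/def2-SVP, with the harmonic frequencies from there; either member's barrier starts from the separated molecules; all barriers here come from one level, B3LYP-D3(BJ)/def2-SVP, in the gas phase; a zero-point-corrected energy holds the electronic energy and the zero-point energy of the harmonic vibrations.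

In electronic energy one finds a barrier of 13.3 kcal/mol for the chloro member and of 14.4 kcal/mol for the fluoro member: the two lie 1.1 kcal/mol apart, and the chloro member has the lower barrier.

The barriers in the zero-point-corrected energy are 14.1 kcal/mol for the chloro member and 15.2 kcal/mol for the fluoro member, a gap of 1.1 kcal/mol with the chloro member as the lower.

The barriers move by +0.8 kcal/mol for the chloro member and by +0.8 kcal/mol for the fluoro member between electronic energy and the zero-point-corrected energy; the gap, the fluoro member's barrier less the chloro member's, stays at +1.1 kcal/mol: no move, to the tenth.

Across 533 counted pairs of 315 reactions in this class, the same change of the kind of energy moves a barrier by 0.7 kcal/mol in the median and a pair's gap by 0.2 kcal/mol, sizes without sign; eight of ten gaps move by 0.3 kcal/mol or less; among the 344 pairs with a called gap in electronic energy the order is the same in the zero-point-corrected energy for 336, the other way round for none and too close to call for 8; this pair is among those counted.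

If a further pair of this class is in question, the gap in the zero-point-corrected energy is estimated as the gap in electronic energy, plus or minus 0.3 kcal/mol in eight cases of ten; against a gap's 0.2 kcal/mol, a barrier's own median move is 0.7 kcal/mol: twice as much or more; none of these numbers says how accurate the harmonic treatment is.

With 0.0 kcal/mol, the move of this pair's gap lies within the 0.3 kcal/mol that eight of ten keep; the chloro member has the lower barrier in electronic energy and in the zero-point-corrected energy alike: the order holds.

How often such an estimate holds was counted on some computed cases of the class; for further cases it may hold less often.

Outside that comparison, on the same geometries, the more reliable ωB97M-V/def2-TZVP gives electronic barriers of 21.0 kcal/mol for the chloro member and 21.1 kcal/mol for the fluoro member. By those values the two barriers are too close to rank. With zero-point energy, by the same corrections as above, they become 21.8 kcal/mol for the chloro member and 21.9 kcal/mol for the fluoro member, so there the two barriers are too close to rank.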